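What do the bonds and atoms do in the step `O=[N+]([O-])[C:1]1=[CH:5][C@H:2]([SiH3:6])[CH:3]=[CH:8]1>>O=[N+]([O-])[C:1]1=[CH:8][C@@H:3]([SiH3:6])[CH:2]=[CH:5]1`?

Si6-C3 has to be made and Si6-C2 has to be broken. The step drawn here, read from left to right, is a [1,5]-sigmatropic shift of a silyl group around a cyclopentadiene ring.

The reactant is a cyclopentadiene ring of five carbon atoms, linked as C1, C5, C2, C3, C8 and back to C1. Two ring bonds are drawn double, C1-C5 and C3-C8, and the single bond C8-C1 joins them. C2 is the saturated ring carbon: it bears one hydrogen and the silyl group, whose silicon atom Si6 carries three hydrogens, and it is drawn as a stereocentre. Its ring neighbours are C5 and C3, each of which bears one hydrogen, as does C8. C1 bears a nitro group through its nitrogen atom, which has a formal positive charge, with a formal negative charge on one of the two oxygens; the molecule as a whole is neutral. The nitro group stands two ring bonds from C2 by way of C5, and three by way of C8 and C3.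

Si6-C3 forms at C3, the ring neighbour of C2 that is bonded to C8, and Si6-C2 breaks at C2. In the ring, C2-C5 rises to a double bond and C8-C1 rises to a double bond, while C3-C8 drops to a single bond and C1-C5 drops to a single bond. The product has C3 as its saturated ring carbon, a stereocentre bearing Si6 and one hydrogen, and C2 now bears one hydrogen alone.

The geometries come from B3LYP-D3(BJ)/def2-SVP; the barriers, electronic energies in the gas phase, count from the reactant at its lowest located minimum. -0.2 kcal/mol: by so much this step's barrier moves from B3LYP-D3(BJ)/def2-SVP, 13.5 kcal/mol, to B3LYP-D3(BJ)/def2-TZVP, 13.3 kcal/mol. Over 212 steps of the class, computed alike, that change has a median of -0.1 kcal/mol; its middle eight tenths run from -0.5 kcal/mol to +0.3 kcal/mol: this step lies inside that span. Between B3LYP-D3(BJ)/def2-SVP and B3LYP-D3(BJ)/def2-TZVP the class's median move is small, -0.1 kcal/mol: on a next step of this class computed alike it is the allowance that counts: 0.4 kcal/mol around the barrier at B3LYP-D3(BJ)/def2-SVP with the median added, as in eight of ten or more of these steps. On this step itself 13.5 kcal/mol with the median added gives 13.4 kcal/mol, 0.1 kcal/mol from the 13.3 kcal/mol at B3LYP-D3(BJ)/def2-TZVP: within that allowance.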